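`CO[c:8]1o[cH:1][cH:6][cH:7]1.CO/[CH:3]=[CH:5]/C#N`

Look at the ring of six reacting atoms that the saddle point draws: C8, C7, C6 and C1 from the furan `COc1ccco1`, C3 and C5 from the alkene `CO/C=C/C#N`. With labels, the whole step is `CO[c:8]1o[cH:1][cH:6][cH:7]1.CO/[CH:3]=[CH:5]/C#N>>CO[C@@:8]12O[C@@H:1]([CH:6]=[CH:7]1)[C@@H:3](OC)[C@@H:5]2C#N`. What has to happen inside that ring? Two bonds form, C8-C5 and C1-C3. C8-C7 drops to a single bond, C6-C1 drops to a single bond, and C5-C3 drops to a single bond, while C7-C6 rises to a double bond. C8 carries a methoxy group, C3 carries another, and C5 carries the cyano group. The product is the oxygen-bridged bicycle `CO[C@@H]1[C@@H]2C=C[C@@](OC)(O2)[C@H]1C#N`, and the approach at the saddle point is exo.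

You now need a convention for the energies: barriers are counted from the separated molecules; unless something else is named they are given in electronic energy, in the gas phase, at B3LYP-D3(BJ)/def2-SVP. The saddle point and the minima on both sides were optimised at B3LYP-D3(BJ)/def2-SVP; each of the other levels is a single point on those geometries.

How high is the barrier of this step, and how far does the number differ when you name another level? Start with the shifts, keeping to a fixed order of levels. Take the neighbour of the geometry's own level to begin with: in electronic energy in the gas phase, the change from B3LYP-D3(BJ)/def2-SVP to B3LYP-D3(BJ)/6-31G(d)//B3LYP-D3(BJ)/def2-SVP lowers the barrier, counted from the separated molecules, by 1.5 kcal/mol. What comes next in the order? In electronic energy in the gas phase, the change from B3LYP-D3(BJ)/def2-SVP to M06-2X/6-31G(d)//B3LYP-D3(BJ)/def2-SVP raises the barrier, counted from the separated molecules, by 1.4 kcal/mol. Then the fourth of the levels: in electronic energy in the gas phase, the change from B3LYP-D3(BJ)/def2-SVP to M06-2X/def2-TZVP//B3LYP-D3(BJ)/def2-SVP raises the barrier, counted from the separated molecules, by 5.5 kcal/mol. One is left: in electronic energy in the gas phase, the change from B3LYP-D3(BJ)/def2-SVP to ωB97X-D/6-311+G(d,p)//B3LYP-D3(BJ)/def2-SVP raises the barrier, counted from the separated molecules, by 3.6 kcal/mol.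

And the barriers themselves, in that same order of levels? Here you have them side by side: on the geometries optimised at B3LYP-D3(BJ)/def2-SVP, the saddle point's and those of the minima on both sides, the barrier in electronic energy above the separated molecules in the gas phase comes to 17.9 kcal/mol at B3LYP-D3(BJ)/def2-SVP, 16.4 kcal/mol at B3LYP-D3(BJ)/6-31G(d), 19.2 kcal/mol at M06-2X/6-31G(d), 23.4 kcal/mol at M06-2X/def2-TZVP and 21.5 kcal/mol at ωB97X-D/6-311+G(d,p).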